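`CC(C)CC[S:4]C.C=C[CH2:1][Br:3]`

Look at what is drawn before you think about anything else. S4 in `CC(C)CC[S:4]C` carries a methyl group and a branched chain of five carbons. C1 in `C=C[CH2:1][Br:3]` is a methylene carbon bonded to a vinyl group and to Br3. Here is the whole step: `CC(C)CC[S:4]C.C=C[CH2:1][Br:3]>>C=C[CH2:1][S@@+:4](C)CCC(C)C.[Br-:3]`. The step drawn here, read from left to right, is a bimolecular alkylation of a sulfide by an alkyl halide to a sulfonium salt. You start from two neutral partners, and the right-hand side shows you a cation and a bromide anion. Two bonds are at stake: S4-C1 forms and C1-Br3 breaks.

What might one forecast from these structures alone? One would expect S4 to attack C1 from the side opposite Br3, with the bromine displaced in the same motion. The forecaster thought the vinyl group would ease the flattened carbon at the transition state by conjugation. It reasoned that the polar continuum would ease the separating ions. It argued that C1 would be open at the back and that bromide would leave readily. The branching in the chain on S4 should matter little. The forecaster inferred a figure for the barrier from these points. It assumed one saddle and no intermediate. It concluded that the two bonds would change together, that the transition state would be central and that the path would run in one stage.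

Now turn to the calculation. The level is B3LYP-D3(BJ)/ma-def2-SVP (with p functions on hydrogen) in a conductor-like polarizable continuum model of acetonitrile and the energies are given in electronic energy, unless something else is named; a barrier is counted from the complex of the two partners; the geometries were optimised in that medium too. Charges are IAO charges and bond orders are Wiberg bond orders in the IAO basis.

How do S4-C1 and C1-Br3 stand near the start of the stretch? At 2% of the stretch of the path in which the bonds change the electronic energy at B3LYP-D3(BJ)/ma-def2-SVP (with p functions on hydrogen) in a conductor-like polarizable continuum model of acetonitrile is 2.6 kcal/mol above the complex of the two partners, with S4-C1 at 3.12 Å (bond order 0.04), C1-Br3 at 2.11 Å (0.84).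

Where does the transition state lie? The transition state comes at 45% of the stretch of the path in which the bonds change. On the place of that saddle, the blind forecast that the transition state would be central holds: the two forming and breaking bonds have made 44% of their change in bond order at the transition state, on average: by that measure (under 40% early, over 60% late) it is central; where it lies on the way, in per cent of the stretch, is another measure.

How high is the climb to it? The calculation reports a barrier in electronic energy above the complex of the two partners at ωB97M-V/def2-TZVP//B3LYP-D3(BJ)/ma-def2-SVP (with p functions on hydrogen) in a conductor-like polarizable continuum model of acetonitrile that comes to 16.7 kcal/mol. Next comes a barrier in electronic energy above the complex of the two partners at B3LYP-D3(BJ)/ma-def2-SVP (with p functions on hydrogen) in a conductor-like polarizable continuum model of acetonitrile that comes to 8.7 kcal/mol. The blind forecast of 17.0 kcal/mol for the barrier in electronic energy above the complex of the two partners at B3LYP-D3(BJ)/ma-def2-SVP (with p functions on hydrogen) in a conductor-like polarizable continuum model of acetonitrile was 8.3 kcal/mol too high.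

Do the two bonds change together, or one after the other? The blind forecast that the two bonds would change together along the path does not hold: along the path S4-C1 lags behind C1-Br3. In numbers, C1-Br3 is half changed at 38% of the stretch of the path in which the bonds change, while S4-C1 is half changed at 62% of that stretch. As for the shape of the path, the blind forecast that the path would run in one stage holds: along the path the bonds change in one stage.

And what do you see at S4-C1 and C1-Br3 near the close of that stretch? At 97% of the stretch of the path in which the bonds change the electronic energy at B3LYP-D3(BJ)/ma-def2-SVP (with p functions on hydrogen) in a conductor-like polarizable continuum model of acetonitrile is 3.5 kcal/mol below the complex of the two partners, with S4-C1 at 2.02 Å (bond order 0.83), C1-Br3 at 3.15 Å (0.04). Mind you, the point at 97% of that stretch is not the path's end: its energy stands 8.8 kcal/mol above the minimum at the product end of the path. The calculation gives a reaction energy in electronic energy between the minima at the two ends of the path at B3LYP-D3(BJ)/ma-def2-SVP (with p functions on hydrogen) in a conductor-like polarizable continuum model of acetonitrile that comes to -12.3 kcal/mol.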